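Two bonds have to be made in `C[CH:5]=[N+:2]=[N-:4].C1C[CH:9]=[C:3](C2OCCO2)C1>>C[C@@H:5]1[N:2]=[N:4][C@H:9]2CCC[C@@:3]12C1OCCO1`: C5-C3 and N4-C9. The step drawn here, read from left to right, is a 1,3-dipolar cycloaddition of a diazo compound to an alkene.

Reading the left side as a synthetic chemist, I start with the diazo partner. C5 carries a methyl group and one hydrogen and is double-bonded to N2, which holds the formal plus charge, and the end atom N4 holds the formal minus charge. In the other partner, C3 and C9 are the two alkene carbons of a five-membered carbon ring. C3 also carries a second five-membered ring with two oxygens in it, and C9 carries a hydrogen. Going across the arrow, C5-N2 drops to a single bond, and C3-C9 drops to a single bond. N2 and N4 stay bonded to each other. The product has a new five-membered ring made of C5, N2, N4, C9 and C3, it shares C3 and C9 with the old carbon ring, and C3 now has four carbon neighbours.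

For anyone planning this reaction, the questions are plain. How high is the barrier? How far does that figure depend on the level of theory? And what does the reaction energy come to at each level?

The saddle point and the minima on both sides were optimised at B3LYP-D3(BJ)/def2-SVP in the gas phase, and every other level here is a single point on those structures. At the saddle point the reacting atoms form a ring of five atoms. Throughout, energies are given in electronic energy at B3LYP-D3(BJ)/def2-SVP in the gas phase and a barrier is counted from the separated molecules, unless something else is named.

Take the shifts from the geometry's own level. Two of the other levels keep the basis set and use another functional. For the first of them, going from B3LYP-D3(BJ)/def2-SVP to B3LYP/def2-SVP//B3LYP-D3(BJ)/def2-SVP, in electronic energy in the gas phase, raises the barrier, counted from the separated molecules, by 10.1 kcal/mol. For the second, going from B3LYP-D3(BJ)/def2-SVP to ωB97X-D/def2-SVP//B3LYP-D3(BJ)/def2-SVP, in electronic energy in the gas phase, raises the barrier, counted from the separated molecules, by 3.3 kcal/mol. The remaining level keeps the functional and uses another basis set: going from B3LYP-D3(BJ)/def2-SVP to B3LYP-D3(BJ)/6-31G(d)//B3LYP-D3(BJ)/def2-SVP, in electronic energy in the gas phase, moves the barrier, counted from the separated molecules, by 0.8 kcal/mol: the two values count as about the same.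

Now the heights themselves, in the same order of levels. The geometry's own level puts the step at a barrier of 9.2 kcal/mol in electronic energy above the separated molecules at B3LYP-D3(BJ)/def2-SVP in the gas phase. Next stands a barrier of 19.3 kcal/mol in electronic energy above the separated molecules at B3LYP/def2-SVP//B3LYP-D3(BJ)/def2-SVP in the gas phase. Then comes a barrier of 12.5 kcal/mol in electronic energy above the separated molecules at ωB97X-D/def2-SVP//B3LYP-D3(BJ)/def2-SVP in the gas phase. With the other basis set there is a barrier of 8.4 kcal/mol in electronic energy above the separated molecules at B3LYP-D3(BJ)/6-31G(d)//B3LYP-D3(BJ)/def2-SVP in the gas phase.

The product end of the path gets the same treatment, level by level. The geometry's own level returns a reaction energy that comes to -38.8 kcal/mol in electronic energy between the separate, relaxed molecules of the two sides at B3LYP-D3(BJ)/def2-SVP in the gas phase. Next stands a reaction energy that comes to -29.3 kcal/mol in electronic energy between the separate, relaxed molecules of the two sides at B3LYP/def2-SVP//B3LYP-D3(BJ)/def2-SVP in the gas phase. Then comes a reaction energy that comes to -46.1 kcal/mol in electronic energy between the separate, relaxed molecules of the two sides at ωB97X-D/def2-SVP//B3LYP-D3(BJ)/def2-SVP in the gas phase. With the other basis set the calculation arrives at a reaction energy that comes to -41.2 kcal/mol in electronic energy between the separate, relaxed molecules of the two sides at B3LYP-D3(BJ)/6-31G(d)//B3LYP-D3(BJ)/def2-SVP in the gas phase.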